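On seeing `N#[C:4][N:1]([CH-:9]N)[N:8]=[NH2+]` and `N#[C:4][CH:9](N)/[N:1]=[N:8]/N`, the forecaster thought of a shift of the cyano group from N1 to the neighbouring carbon C9. It pictured C4 bridging N1 and C9 on the way across. The forecaster reasoned that the drawn pair of formal charges would vanish once N1 was free to pair with N8, so the step should release a good deal of energy. The forecaster argued that the amino group on C9 should make the carbanion a stronger nucleophile. It reasoned that the cyano group should migrate readily and that the positive end of the nitrogen chain should weaken the hold of N1 on C4. From all this the forecaster expected a low barrier. The forecaster inferred that the transition state should look like the reactant, with the new carbon-carbon contact expected to be still long and the nitrogen-carbon bond expected to be only a little stretched.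

What has to be known to test this? The drawn structures settle the bookkeeping. C9-C4 forms and N1-C4 breaks. C4, N1 and C9 make up a three-membered ring at the saddle point, and N8 lies outside it. The structures do not give distances.

How far apart are C9 and C4 at the saddle point? The optimised geometry shows C9-C4 measuring 1.90 Å at the transition state, and at the end of the journey stands C9-C4 measuring 1.49 Å at the product end of the path. The blind forecast of 2.05 Å for C9-C4 at the transition state is 0.15 Å longer than the calculated value and counts as a hit.

What of the bond that has to go? It begins with N1-C4 measuring 1.37 Å at the reactant end of the path, and the saddle point has N1-C4 measuring 1.49 Å at the transition state. For this distance, the forecast of 1.52 Å for N1-C4 is 0.03 Å longer than the calculated value and counts as a hit.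

Lengths alone do not say how much bonding has been exchanged. A convention is needed here: charges are IAO charges and bond orders are Wiberg bond orders in the IAO basis, at B3LYP-D3(BJ)/def2-SVP. By this count the saddle point carries a bond order of 0.36 for C9-C4 at the transition state and a bond order of 0.80 for N1-C4. Expressed as progress, C9-C4 has covered 36% of the way to its product bond order, and N1-C4 has covered 26% of the way to its product bond order. As an average, the two forming and breaking bonds have made 31% of their change in bond order on average. Concerning the course of the path, along the path the bonds change in one stage. Where on the path does that place the saddle point? The blind forecast that the transition state would be early holds: this is an early transition state.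

Does charge move on the migrating carbon? C4 starts with a charge of 0.21 e on C4 at the reactant end of the path and reaches a charge of 0.09 e on C4 at the transition state.

The remaining question is how high the climb is, and that needs a statement of how energies are counted: the level is ωB97M-V/def2-TZVP//B3LYP-D3(BJ)/def2-SVP in the gas phase and the energies are given in electronic energy, unless something else is named; a barrier is counted from the minimum at the reactant end of the path. Across the whole step the calculation finds a reaction energy in electronic energy between the minima at the two ends of the path at ωB97M-V/def2-TZVP//B3LYP-D3(BJ)/def2-SVP in the gas phase that comes to -41.6 kcal/mol. The saddle point itself stands at a barrier of 30.6 kcal/mol in electronic energy above the minimum at the reactant end of the path at ωB97M-V/def2-TZVP//B3LYP-D3(BJ)/def2-SVP in the gas phase. On that height, the blind forecast of 10.0 kcal/mol for the barrier in electronic energy above the minimum at the reactant end of the path at ωB97M-V/def2-TZVP//B3LYP-D3(BJ)/def2-SVP in the gas phase lies 20.6 kcal/mol under the calculated value.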